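`C[C:8](=O)[O:1][C:5](O)=[C:9]=O`

Which bonds have to be made and broken among C8, C9, C5 and O1 is read from the labelled reaction `C[C:8](=O)[O:1][C:5](O)=[C:9]=O>>C[C:8](=O)[C:9](=O)[C:5](O)=[O:1]`. In this step, as in every member of its class, a carbon-carbon bond forms, a carbon-oxygen bond breaks, a carbon-oxygen single bond becomes a double bond and a carbon-carbon double bond becomes a single bond; the members are steps that start from one molecule, all from a public data set and recomputed here. In the steps of one class the same bonds change and the same ones share an atom; the members have at most 10 non-hydrogen atoms.

The reactant is a ketene with two oxygen substituents on one carbon. Its chain of cumulated double bonds runs from C5 through C9 to the oxygen on C9. C5 bears a hydroxyl group, the double bond to C9 and the single bond to O1. O1 is the oxygen of an ester link, joining C5 to C8. C8 is the carbonyl carbon of an acetyl group and bears a methyl group and a doubly bonded oxygen. C9 bears no hydrogen. The four reacting atoms lie in the open chain C8, O1, C5, C9, with C8 and C9 at its two ends. C8-C9 forms between those ends, and C8-O1 breaks. C5-O1 rises to a double bond, and C5-C9 drops to a single bond. At the saddle point C8, C9, C5 and O1 form a ring of four atoms. The product has a straight chain of four carbons with the new C8-C9 bond at its centre: C8 and C9 are now ketone carbons, and C5 is the carbon of a carboxylic acid, with O1 as its carbonyl oxygen.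

In this class one molecule passes through the saddle point; its barriers here are measured from the minimum at the reactant end of the path, at B3LYP-D3(BJ)/def2-SVP, on that level's own geometries and harmonic frequencies, the gas ideal at 1 atm, 298.15 K. Three terms lead from the electronic barrier to the free energy of activation: zero-point energy, thermal enthalpy, and minus the temperature times the entropy, each as a change. For this step the calculation gives 25.7 kcal/mol in electronic energy and 25.3 kcal/mol in free energy: its correction is -0.4 kcal/mol. 79 of this class's steps give a median correction of -1.8 kcal/mol; their middle four fifths span -3.5 kcal/mol to -0.3 kcal/mol; the step told here lies inside that range. An estimate for a further step of the class: its electronic barrier with 1.8 kcal/mol taken off, give or take 1.7 kcal/mol; at least four counted steps in five bear that out. The rule's answer for this step is 23.9 kcal/mol, the calculated barrier 25.3 kcal/mol; they part by 1.4 kcal/mol: inside the margin.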